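We start with what the forecaster could see: the two structures on the board, the list of bonds that change, and the question. What it could not see is any number of the calculation, whether a length, a charge or an energy.

The reaction on the board is `N[C:2](=[O:8])[CH:5](O)[NH2:9]>>N[C:2]1([NH2:9])[O:8][CH:5]1O`. Let us read the left side together. C2 carries an amino group and a double bond to O8, and it is joined to C5. C5 carries a hydroxyl group and the amino nitrogen N9. On the right, C2, O8 and C5 make a three-membered ring, and C2 now bears two amino groups, one of them N9. Across the arrow, C2-N9 forms, C5-O8 forms, C5-N9 breaks, and C2-O8 drops to a single bond, all in the same step.

The forecaster pictured N9 passing from C5 to C2, bound partly to both carbons at the crossing. It reasoned that O8 would swing onto C5 during the same motion. The forecaster thought the price would be steep. The forecaster argued that the carbonyl double bond would be sacrificed, along with the conjugation between the amino group on C2 and that carbonyl. It reasoned that a strong carbon-nitrogen bond would also have to break. The forecaster judged that a small ring with two amino groups and a hydroxyl group would offer nothing in return and would lie far uphill of the reactant. The transition state should then resemble that product and come late on the path. The ring should be largely formed there, and N9 should already stand closer to C2 than to C5. A bridged change of three bonds with no proton relay should demand a barrier well above typical intramolecular additions. The forecaster guessed a figure for the barrier and figures for the forming C2-N9 distance and the breaking C5-N9 distance.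

Now we go to the optimised structures and follow the nitrogen. For its new bond to C2, the geometries give C2-N9 at 1.42 Å at the product end of the path and C2-N9 at 1.55 Å at the transition state. The forecast of 1.80 Å for C2-N9 came out 0.25 Å too long. The bond that breaks on C5 starts from C5-N9 at 1.43 Å at the reactant end of the path, and next comes C5-N9 at 2.11 Å at the transition state. The forecast of 2.00 Å for C5-N9 came out 0.11 Å too short, which counts as a hit. Ring closure at the oxygen has its own pair of distances, C5-O8 at 2.28 Å and C5-O8 at 1.42 Å at the product end of the path.

Next we turn to bond orders, and the charges are IAO charges and the bond orders are of Wiberg's kind, in the IAO basis, at B3LYP-D3(BJ)/def2-SVP. The saddle point carries a C2-N9 bond order of 0.77 at the transition state, a C5-N9 bond order of 0.35 and a C5-O8 bond order of 0.20. The old carbonyl link shows a C2-O8 bond order of 1.28. What do these values mean as progress, bond by bond? C2-N9 has covered 72% of the way to its product bond order, and C5-N9 has covered 69% of the way to its product bond order. For the ring oxygen, C5-O8 has covered 16% of the way to its product bond order. Ring closure is thus less advanced at the transition state than the forecaster guessed. At the transition state, C2-N9 is further along than C5-O8, and at the transition state, C5-N9 is further along than C5-O8. The three forming and breaking bonds have made 52% of their change in bond order on average at the transition state. The blind forecast that the transition state would be late does not hold: this is a central transition state.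

How do the bond changes run along the whole path? Along the path the bonds change in one stage. Along the path C5-O8 lags behind C2-N9, and along the path C5-O8 lags behind C5-N9. The calculation assigns a synchronicity of 0.65 at the transition state. On the charges, we look at the oxygen, with O8 with a charge of -0.47 e at the reactant end of the path and O8 with a charge of -0.67 e at the transition state.

That leaves the energies on our board. Unless something else is named, an energy here is an electronic energy at ωB97M-V/def2-TZVP on geometries from B3LYP-D3(BJ)/def2-SVP in the gas phase, and a barrier is counted from the minimum at the reactant end of the path. The ring product comes with a 30.0 kcal/mol reaction energy in electronic energy between the minima at the two ends of the path at ωB97M-V/def2-TZVP//B3LYP-D3(BJ)/def2-SVP in the gas phase. The climb to the saddle point is the entry we still have to write up. On the geometries optimised at B3LYP-D3(BJ)/def2-SVP, the saddle point's and those of the minima on both sides, the barrier in electronic energy above the minimum at the reactant end of the path in the gas phase comes to 78.7 kcal/mol at B3LYP-D3(BJ)/def2-SVP, 79.0 kcal/mol at M06-2X/def2-TZVP and 77.1 kcal/mol at ωB97M-V/def2-TZVP. The blind forecast of 58.0 kcal/mol for the barrier in electronic energy above the minimum at the reactant end of the path at ωB97M-V/def2-TZVP//B3LYP-D3(BJ)/def2-SVP in the gas phase came out 19.1 kcal/mol too low.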